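Student: Looking at `O=[C:3]1[CH:5]=[CH:2][C@:7]1(F)Cc1ccccc1>>O=[C:3]=[CH:5]/[CH:2]=[C:7](\F)Cc1ccccc1`, how high is the climb, and where along the path does the transition state lie?

Tutor: Let us go slowly and begin with the drawing. On the left stands a ring of four carbon atoms. C3 carries the carbonyl oxygen. Its neighbours are C5 on one side and C7 on the other. C7 carries a fluorine and a benzyl group, and it is a stereocentre as drawn. C5 and C2 each carry one hydrogen, and C5-C2 is the double bond of the ring.

Now read the right side in the same way. C3 stands between the oxygen and C5, with a double bond to each. C5 is joined to C2 by a single bond, and C2 is joined to C7 by a double bond. C7 keeps its fluorine and its benzyl group. C3 and C7 share no bond there, so the ring has gone.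

Four bonds change, and the drawing lets you name them all. C3-C7 breaks. C3-C5 rises to a double bond, C2-C7 rises to a double bond, and C5-C2 drops to a single bond.

As drawn, from left to right, this step is an electrocyclic ring opening of a cyclobutenone to a vinylketene.

What would one expect from the structures alone? The forecaster reasoned that opening the ring should pay back energy as C3-C7 stretches. It expected the barrier to stay below those of ordinary bond cleavages on that account. It also expected the fluorine on C7 to add a little to the barrier. The benzyl group was thought to add some cost as it turned inward, but that premise was mistaken: in the drawn product the benzyl group has turned outward and the fluorine inward. The forecaster pictured the top of the climb with C3-C7 stretched and the twisting at C7 still incomplete, and it concluded that the transition state would be central. The forecaster reasoned that the bond breaking and the rotation would go on together with no intermediate shoulder, so the path should run in one stage.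

With those thoughts on the table, we can walk along the path as the calculation traces it. For all that comes, barriers are counted from the minimum at the reactant end of the path; unless something else is named they are given in electronic energy, in the gas phase, at B3LYP-D3(BJ)/def2-SVP. One more convention to keep in mind: bond orders are Wiberg bond orders in the IAO basis.

We start from the reactant end. Keep your eye on C3-C7, the ring bond between the carbonyl carbon and the carbon that bears the fluorine, and read the energy beside it.

51% into the stretch of the path in which the bonds change, the electronic energy at B3LYP-D3(BJ)/def2-SVP in the gas phase stands at 31.8 kcal/mol above the minimum at the reactant end of the path; C3-C7 is 2.03 Å long (bond order 0.52).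

Where does the top of the climb come, then? The transition state lies at 60% of the stretch of the path in which the bonds change. For the ring bond itself, C3-C7 is half changed at 55% of that stretch. On the placing of the saddle point, the blind forecast that the transition state would be central holds: judged by how far the bond changes have come, the transition state is central.

Now for your first question: how high is that saddle point? The calculation finds a barrier in electronic energy above the minimum at the reactant end of the path at B3LYP-D3(BJ)/def2-SVP in the gas phase that comes to 33.3 kcal/mol. Beside it stands a barrier in electronic energy above the minimum at the reactant end of the path at ωB97M-V/def2-TZVP//B3LYP-D3(BJ)/def2-SVP in the gas phase that comes to 37.2 kcal/mol. The blind forecast of 30.0 kcal/mol for the barrier in electronic energy above the minimum at the reactant end of the path at B3LYP-D3(BJ)/def2-SVP in the gas phase was 3.3 kcal/mol too low.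

What about the shape of the path as a whole? The blind forecast that the path would run in one stage holds: along the path the bonds change in one stage.

Let us take one more look at the molecule, this time on the far side of the saddle point. How much of the ring bond is left there?

94% into the stretch of the path in which the bonds change, the electronic energy at B3LYP-D3(BJ)/def2-SVP in the gas phase stands at 20.8 kcal/mol above the minimum at the reactant end of the path; C3-C7 is 2.39 Å long (bond order 0.12). The point at 94% of that stretch is not the path's end: its energy stands 30.2 kcal/mol above the minimum at the product end of the path. The calculation gives a reaction energy in electronic energy between the minima at the two ends of the path at B3LYP-D3(BJ)/def2-SVP in the gas phase that comes to -9.4 kcal/mol.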